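The pentafluorophenyl member: `C[C:3]#[C:6]C.Fc1c(F)c(F)c([S:9][OH:2])c(F)c1F>>C/[CH:3]=[C:6](\C)[S@:9](c1c(F)c(F)c(F)c(F)c1F)=[O:2]`

The acetoxymethyl member: `C[C:3]#[C:6]C.CC(=O)OC[S:9][OH:2]>>CC(=O)OC[S@:9](/[C:6](C)=[CH:3]/C)=[O:2]`

The pair shown is made of two reactions of a single class: each time, from left to right as drawn, a syn addition of a sulfenic acid to an alkyne over five centres, giving the vinyl sulfoxide.

Both reactions have the same alkyne on the left-hand side, with a triple bond C3-C6 between two carbon atoms that each carry a methyl group. Beside it stands a sulfenic acid with the same reacting end in both members: a sulfur atom S9 bound to a hydroxyl oxygen O2, which holds the hydrogen H2. The right-hand side of each reaction is a single molecule, a vinyl sulfoxide. It has two bonds that the left-hand side lacks, C3-H2 and C6-S9, and the bond O2-H2 is gone. C3-C6 is drawn as a triple bond on the left and as a double bond on the right, and O2 is bound to S9 alone, by a double bond as drawn.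

The one group that is changed sits on S9. In the pentafluorophenyl member it is a six-membered carbon ring bearing five fluorine atoms and bound to S9 through its remaining ring carbon. In the acetoxymethyl member it is a methylene carbon bound to S9 and to the oxygen of an acetate ester. On both sides of each reaction the group stands directly on S9, an atom whose bonds change. The fluorine atoms and the ester atoms stand further off.

Neither the level nor the medium changes: each number is a reaction energy at B3LYP-D3(BJ)/def2-SVP in the gas phase; a difference of 1.0 kcal/mol or less is too close to call; above that, the lower reaction energy is the more negative or less positive one; reactants and products keep the structures optimised at B3LYP-D3(BJ)/def2-SVP, where their harmonic frequencies are computed as well; both reaction energies are defined alike: the difference between the separate, relaxed molecules of the two sides, with the left-hand side subtracted; free energy is meant at 298.15 K, with each molecule as an ideal gas at 1 atm; both reactions join two molecules into one; the entropy lost with the free motion of two molecules enters only the free energy, with a plus sign.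

The pentafluorophenyl member has a reaction energy of -19.3 kcal/mol in electronic energy, the acetoxymethyl member one of -17.5 kcal/mol: a difference of 1.8 kcal/mol, and the pentafluorophenyl member lies lower.

The pentafluorophenyl member's reaction energy in free energy amounts to -5.0 kcal/mol, the acetoxymethyl member's to -2.8 kcal/mol; the difference comes to 2.2 kcal/mol, and the lower value belongs to the pentafluorophenyl member.

The difference, the acetoxymethyl member's reaction energy less the pentafluorophenyl member's, is what a formal exchange would cost or give: the acetoxymethyl member's reaction forwards together with the pentafluorophenyl member's backwards.

As the kind of energy changes, the pentafluorophenyl member's reaction energy shifts by +14.3 kcal/mol, the acetoxymethyl member's by +14.7 kcal/mol; the difference reads +1.8 kcal/mol in electronic energy and +2.2 kcal/mol in free energy and so changes by 0.4 kcal/mol.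

In this class, where 279 pairs of 200 reactions are counted, a pair's difference changes by a median of 0.4 kcal/mol, against 14.5 kcal/mol for a reaction energy alone, both as sizes; in eight pairs out of ten the change is 0.7 kcal/mol or less; for the 191 pairs that can be ranked in electronic energy, the ranking in free energy is the same in 178, reversed in none and too close to call in 13; this pair was itself counted for the class.

If a pair is a new one of this class, no correction is applied: the difference in electronic energy is taken over in free energy, and eight times out of ten that misses by 0.7 kcal/mol or less; the ranking is kept in 178 of 191 ranked pairs; a difference changes by 0.4 kcal/mol in the median, a reaction energy on its own shifts by 14.5 kcal/mol: at least twice as much; what is measured is the change of the kind of energy, not the error of the harmonic treatment.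

This pair's own difference changes by 0.4 kcal/mol between the two settings, within the rule's 0.7 kcal/mol; and the pentafluorophenyl member keeps the lower reaction energy from electronic energy to free energy.

How often such an estimate holds was counted on some computed cases of the class; for further cases it may hold less often.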